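`C/[CH:7]=[C:9](/N)[NH:6][C:4](N)(O)[NH2:1]`

Let me read the drawing before anything else. C4 carries N1 as an amino group, a second amino group, a hydroxyl and N6. N6 links C4 to C9. C9 carries its own amino group and is double-bonded to C7. C7 carries a methyl group. Here is the step: `C/[CH:7]=[C:9](/N)[NH:6][C:4](N)(O)[NH2:1]>>C[C@H:7](/[C:9](N)=[NH+:6]\[C-:4](N)O)[NH2:1]`.

I read the changes off that. N1 leaves C4 and ends on C7. N1-C7 forms and C4-N1 breaks. C9-C7 drops to a single bond. N6 ends double-bonded to C9 with a positive charge, and C4 ends with a negative charge.

Now the forecast from the structures alone. The forecaster reasoned that the product would be a zwitterion far above the neutral reactant. The forecaster concluded that the transition state should sit late, close to the product. Breaking C4-N1 should cost little at the start, because the carbon left behind would share the charge with its heteroatoms. The forecaster expected N1-C7 to lag, because C7 would have to pyramidalize and the alkene conjugation would be lost. The two changes should still pass through a single saddle with no hidden intermediate. The forecaster reasoned that the poorly stabilized product and the cyclic array of the transition state would fix the height of the barrier.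

I need a scale before I walk the path. What follows is electronic energy at B3LYP-D3(BJ)/def2-SVP in the gas phase wherever nothing else is named, with each barrier counted from the minimum at the reactant end of the path. Bond orders are Wiberg bond orders in the IAO basis.

Where does the transition state lie? The transition state lies at 47% of the stretch of the path in which the bonds change. The blind forecast that the transition state would be late does not hold: judged by how far the bond changes have come, the transition state is central.

I look at N1-C7 and C4-N1 at that point. At 47% of the stretch of the path in which the bonds change the electronic energy at B3LYP-D3(BJ)/def2-SVP in the gas phase is 76.4 kcal/mol above the minimum at the reactant end of the path, with N1-C7 at 1.60 Å (bond order 0.78), C4-N1 at 1.66 Å (0.68). At the transition state, N1-C7 is further along than C4-N1.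

Now the height of the climb. The calculation puts it at a 76.4 kcal/mol barrier in electronic energy above the minimum at the reactant end of the path at B3LYP-D3(BJ)/def2-SVP in the gas phase. Beside it stands a 74.8 kcal/mol barrier in electronic energy above the minimum at the reactant end of the path at ωB97M-V/def2-TZVP//B3LYP-D3(BJ)/def2-SVP in the gas phase. As for the number itself, the blind forecast of 45.0 kcal/mol for the barrier in electronic energy above the minimum at the reactant end of the path at B3LYP-D3(BJ)/def2-SVP in the gas phase came out 31.4 kcal/mol too low.

Which moves first, N1-C7 or C4-N1? N1-C7 is half changed at 33% of the stretch of the path in which the bonds change. C4-N1 is half changed at 57% of that stretch. The blind forecast that C4-N1 would change before N1-C7 along the path does not hold: along the path N1-C7 changes before C4-N1. For the shape of the path, the forecast that the path would run in one stage holds: the path has a single stage.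

I go on to the far side of the saddle and check C4-N1 and N1-C7 once more. At 99% of the stretch of the path in which the bonds change the electronic energy at B3LYP-D3(BJ)/def2-SVP in the gas phase is 60.3 kcal/mol above the minimum at the reactant end of the path, with N1-C7 at 1.48 Å (bond order 0.99), C4-N1 at 2.32 Å (0.09).

The point at 99% of that stretch is not the path's end: its energy stands 17.5 kcal/mol above the minimum at the product end of the path. The step carries a 42.8 kcal/mol reaction energy in electronic energy between the minima at the two ends of the path at B3LYP-D3(BJ)/def2-SVP in the gas phase.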